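In the reaction as drawn, `O=C[C:7]1=[CH:8][C@H:4](c2ccccc2)[N:2]=[N:5][CH2:3]1>>O=C[C:7](/[CH:8]=[CH:4]\c1ccccc1)=[CH2:3].[N:2]#[N:5]`, a formyl group sits on C7, a phenyl group and one hydrogen sit on C4, and C3 is a methylene carbon lying between N5 and C7. As drawn, from left to right, this step is a retro-Diels-Alder loss of dinitrogen from a 3,6-dihydropyridazine to a diene. The reactant is a six-membered ring of C7, C8, C4, N2, N5 and C3, with its double bonds at C7-C8 and N2-N5, and C4 is its stereocentre. Two bonds break, C4-N2 and C3-N5, and these breaks release N2 and N5 as dinitrogen, in which N5-N2 rises to a triple bond. In the carbon skeleton, C4-C8 rises to a double bond, C7-C3 rises to a double bond, and C8-C7 drops to a single bond. The diene is an open chain in which C7 is the branch point, joined to C3, C8 and the formyl carbon. C3 is its methylene end, and its C8-C4 double bond is drawn with C7 and the phenyl group cis. As its zero a barrier has the reactant at its lowest located minimum; barriers are told in electronic energy, at B3LYP-D3(BJ)/def2-SVP; the structures are the gas-phase ones throughout, and a solvent model is laid on them in single-point calculations. In the gas phase this step's barrier is 7.0 kcal/mol; in a conductor-like polarizable continuum model of acetonitrile it is 9.2 kcal/mol; that makes a shift of +2.2 kcal/mol. Taking the 345 counted steps of the class together, the median of the shifts is +1.9 kcal/mol, and +0.8 kcal/mol to +2.3 kcal/mol is the span of eight in ten; this step, itself counted, lies within that span. Should a further step of the class come up, its barrier in the gas phase plus 1.9 kcal/mol stands for the one in the conductor-like model of acetonitrile; the margin on that is 1.1 kcal/mol, the farthest that the span runs from its median; that margin is on the change of medium alone; at 1.1 kcal/mol the margin is over half of the median's 1.9 kcal/mol: the rule says which way the barrier shifts rather than how far. Carried out on this step, the rule gives 7.0 kcal/mol plus 1.9 kcal/mol, that is 8.9 kcal/mol; computed in the conductor-like model of acetonitrile, the barrier is 9.2 kcal/mol, so that 0.3 kcal/mol lies between the two, inside the margin; with nothing added the gap would be 2.2 kcal/mol.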